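Student: When `CC(C)=CN` meets `N=C=O` and a small ring closes, in what sequence do the bonds change, and how high is the climb?

Tutor: Start with what the drawings show. In `C[C:1](C)=[CH:2]N` the atom C1 carries two methyl groups and is double-bonded to C2, which bears an amino group and one hydrogen. In `N=[C:4]=[O:9]` the carbon C4 sits between a nitrogen and the oxygen O9, double-bonded to each. The product `[H]/N=[C:4]1/[O:9][CH:2](N)[C:1]1(C)C` is a ring of four atoms. Two new bonds are needed for it. C1-C4 forms. C2-O9 forms as well. Within the ring, C1-C2 drops to a single bond and C4-O9 drops to a single bond, while the nitrogen of the second partner stays outside the ring, still double-bonded to C4.

Now a reading made from the structures alone. The forecaster reasoned that the amino nitrogen would push electron density onto C1, and it thought that C4 would be the electrophilic centre. It therefore expected the attack of C1 on C4 to open the reaction. The forecaster pictured positive charge gathering on C2 and negative charge spreading over the nitrogen and oxygen of the other partner. Closure between C2 and O9 was expected to be a recombination of these charges, so the path should show two distinct stages. The forecaster argued that a good nucleophile meeting a good electrophile should give an early transition state. From that it guessed a moderate barrier.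

Two conventions are needed for walking the path. For the energies, the level is B3LYP-D3(BJ)/def2-SVP in the gas phase and the energies are given in electronic energy, unless something else is named; a barrier is counted from the complex of the two partners. For the bonds, the bond orders are of Wiberg's kind, in the IAO basis and the charges are IAO charges.

Look at the two new contacts on the way up: at 23% of the stretch of the path in which the bonds change the electronic energy at B3LYP-D3(BJ)/def2-SVP in the gas phase is 24.9 kcal/mol above the complex of the two partners, with C1-C4 at 2.05 Å (bond order 0.28), C2-O9 at 2.51 Å (0.02). Next comes the top of the path. Its location is this: the transition state comes at 48% of the stretch of the path in which the bonds change. On that location, the blind forecast that the transition state would be early does not hold: judged by how far the bond changes have come, the transition state is central. The height of the top comes out as a 34.7 kcal/mol barrier in electronic energy above the complex of the two partners at B3LYP-D3(BJ)/def2-SVP in the gas phase. A second level on the same geometry gives a 33.9 kcal/mol barrier in electronic energy above the complex of the two partners at ωB97M-V/def2-TZVP//B3LYP-D3(BJ)/def2-SVP in the gas phase. Concerning the height, the blind forecast of 18.0 kcal/mol for the barrier in electronic energy above the complex of the two partners at B3LYP-D3(BJ)/def2-SVP in the gas phase lies 16.7 kcal/mol under the calculated value.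

Beyond the top, keep your eye on the oxygen end of the ring, where at 74% of the stretch of the path in which the bonds change the electronic energy at B3LYP-D3(BJ)/def2-SVP in the gas phase is 25.0 kcal/mol above the complex of the two partners, with C1-C4 at 1.55 Å (bond order 0.89), C2-O9 at 1.98 Å (0.47).

That leaves your question about the sequence. The calculation marks each bond by its midpoint: C1-C4 reaches half of its change at 37% of the stretch of the path in which the bonds change, and C2-O9 reaches half of its change at 69% of that stretch. The blind forecast that C1-C4 would change before C2-O9 along the path holds: along the path C1-C4 changes before C2-O9. As to the form of the path as a whole, the forecast that the path would run in two stages does not hold: the path runs in one stage.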